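`C[Se@@:5](=[O:4])[C:6]1([CH:3]2CCCC2)CCC1`

The bonds to be made and broken are H3-O4, which forms, and H3-C3 and C6-Se5, which break, in `C[Se@@:5](=[O:4])[C:6]1([CH:3]2CCCC2)CCC1>>C[Se:5][OH:4].C1C[C:6](=[C:3]2CCCC2)C1`. As drawn, from left to right, this step is a selenoxide syn elimination. The reactant `C[Se@@:5](=[O:4])[C:6]1([CH:3]2CCCC2)CCC1` is a selenoxide: Se5 carries a methyl group, the oxygen O4 and the ring carbon C6, and it is drawn as a stereocentre with its configuration specified. C6 belongs to a four-membered carbocycle and bears no hydrogen; outside that ring, its two partners are Se5 and C3. C3 is a member of a five-membered carbocycle and carries H3 as its one hydrogen. The two ring carbons are directly bonded, which places H3 on the carbon next to the one bearing selenium. C3-C6 rises to a double bond, and this bond joins the two rings in the alkene `C1CC[C:3](=[C:6]2CCC2)C1`, cyclobutylidenecyclopentane. The other product is `C[Se:5][OH:4]`, methaneselenenic acid, in which O4 stands between Se5 and H3 with single bonds to each. One molecule on the left gives two on the right. No structure was relaxed in a solvent model: each such model acts on the gas-phase geometries as they are; barriers are told in electronic energy, at B3LYP-D3(BJ)/def2-SVP; every barrier is taken from the reactant at its lowest located minimum. For this step a barrier of 22.1 kcal/mol in a conductor-like polarizable continuum model of acetonitrile stands beside one of 21.6 kcal/mol in the SMD (solvation model based on density) continuum model of acetonitrile, and the shift is -0.5 kcal/mol. Looking at all 148 counted steps of this class, the shift of the barrier has -0.4 kcal/mol as its median and -0.7 kcal/mol to -0.1 kcal/mol as the span of eight in ten; this step belongs to those counted and lies within that span. As for a further step of this class, take 0.4 kcal/mol off the value in the conductor-like model of acetonitrile, and the result estimates that step's barrier in the SMD model of acetonitrile; the margin on that is 0.3 kcal/mol, the span's greatest distance from the median; the margin speaks of the shift alone and leaves open whether either model is right; with 0.3 kcal/mol of margin on 0.4 kcal/mol, eight cases of ten share the sign of the shift, while its size runs from -0.7 kcal/mol to -0.1 kcal/mol: which way is settled, how far is not. On the present step 22.1 kcal/mol less 0.4 kcal/mol comes out at 21.7 kcal/mol; the calculation in the SMD model of acetonitrile gives 21.6 kcal/mol; the two lie 0.1 kcal/mol apart, inside the margin; the barrier in the conductor-like model of acetonitrile, left as it is, lies 0.5 kcal/mol from the value computed in the SMD model of acetonitrile. On the same geometries the more reliable ωB97M-V/def2-TZVP puts this step's gas-phase barrier 8.4 kcal/mol higher than B3LYP-D3(BJ)/def2-SVP does.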